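Two drawings in front of me: `[H]/N=[CH:4]/[CH2:10]C>>C[CH:10]=[C:4]=N.[H][H]`, and then `N[CH:6]1[O:3][C:11](=O)N[CH2:7]1>>N[CH:6]=[O:3].O=[C:11]1N[CH2:7]1`. Which barrier stands higher, that of the imine shedding a hydrogen molecule or that of the five-membered ring splitting into two molecules, and by how much does the gap between them differ from electronic energy to free energy?

I call them the first reaction and the second reaction, in the order drawn. I take the first reaction alone now. Its reactant is an open chain, an imine. I read along the chain. A methyl group sits on C10. C10 also carries two hydrogens, and one of them is H10. C10 is joined to C4. C4 carries H4 and a double bond to nitrogen. That nitrogen carries one hydrogen of its own. There is no ring anywhere in this molecule. I count four heavy atoms: three carbons and one nitrogen. I count seven bonds to hydrogen: three on the methyl group, two on C10, one on C4, one on nitrogen.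

Now the right side of the arrow. Two species stand there. One is a hydrogen molecule, made of H10 and H4. The other keeps all four heavy atoms in their chain. The methyl group still sits on C10. C10 keeps one hydrogen, and C4 carries none. C4 now holds two double bonds, one to C10 and one to nitrogen. Five bonds to hydrogen stay on that chain.

The changes now read off the two sides. C10-H10 breaks. C4-H4 breaks. H4-H10 forms. C10-C4 rises to a double bond. Both hydrogens come off carbon, from neighbouring atoms, and they leave as one molecule. At the transition state the reacting atoms H10, C10, C4 and H4 form a ring of four atoms. The carbon-nitrogen double bond stands on both sides of the arrow, and the nitrogen keeps its hydrogen. What is new at the end is a further double bond at C4 and a free hydrogen molecule. That is the whole change in the imine.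

Now the second reaction. Its reactant is a five-membered ring, a cyclic carbamate. I walk round the ring: C6, O3, C11, the ring nitrogen, C7, and back to C6. C11 carries a carbonyl oxygen outside the ring, and it is bonded to O3 and to the ring nitrogen. C6 carries an amino group and a hydrogen. C7 is a methylene group between C6 and the ring nitrogen. The ring nitrogen carries one hydrogen. I count seven heavy atoms: three carbons, two oxygens, two nitrogens. I count six bonds to hydrogen: two on the amino group, one on C6, two on C7, one on the ring nitrogen.

The right side holds two molecules. One is formamide: C6 with its amino group and its hydrogen, double-bonded to O3. The other is a three-membered ring of C7, C11 and the ring nitrogen, with the carbonyl oxygen still on C11.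

I write the changes down. C6-C7 breaks. C11-O3 breaks. C7-C11 forms. C6-O3 rises to a double bond. C6 keeps O3 and parts from C7. C11 parts from O3 and takes up C7. At the transition state the reacting atoms C6, O3, C11 and C7 form a ring of four atoms. Every hydrogen stays on the atom that carried it. The ring nitrogen keeps its bonds to C7 and to C11. What is new at the end is a carbonyl group at C6 and a three-membered ring where a five-membered ring stood.

I lay the two side by side. Each has two bonds that break, one bond that forms and one bond that rises to a double bond. Each has four reacting atoms in a ring at its transition state. No formal charge stands on any species in either drawing. They part elsewhere. The first reaction starts from an open chain, the second from a ring. The first reactant holds nitrogen alone beside its carbons, the second holds nitrogen and oxygen. In the first reaction the new single bond joins two hydrogens; in the second it joins two carbons. In the first reaction all four heavy atoms stay in one product. In the second, three heavy atoms go to formamide and four to the product with the three-membered ring. Across the two arrows, in the first reaction a hydrogen is among the atoms whose bonds form or break, in the second reaction none is; both start from one molecule and end as more than one; the two are paired because their electronic barriers lie within 5.0 kcal/mol, their heavy atoms within three, they share no molecule and are not of one class.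

The imine ends as a hydrogen molecule and a chain with two double bonds in a row, and the carbamate ends as formamide and a three-membered ring. Each barrier is counted from the minimum at the reactant end of the path; all stand at ωB97M-V/def2-TZVP on geometries from B3LYP-D3(BJ)/def2-SVP in the gas phase. A frequency calculation at B3LYP-D3(BJ)/def2-SVP gives the zero-point and thermal terms; the temperature is 298.15 K. From electronic energy to free energy, the first reaction's barrier in kcal/mol reads 98.1 (electronic energy), 91.0 (zero-point energy added), 91.1 (enthalpy), 90.9 (free energy, harmonic, 1 atm), 90.9 (free energy, low modes after Grimme, 1 M). The second reaction's barrier in kcal/mol: electronic energy 94.2; with zero-point energy 89.8; enthalpy 90.4; free energy (harmonic, 1 atm) 89.3; free energy (low modes after Grimme, 1 M) 89.4. From 1 atm to 1 M neither free-energy barrier moves: in each reaction one species becomes one saddle point. Apart from the standard state, the last step moves the first reaction's barrier by about 0.0 and the second's by about 0.0 kcal/mol: the low modes' treatment after Grimme. In electronic energy the first reaction's barrier is the higher by 3.9 kcal/mol, in free energy (low modes after Grimme, 1 M) by 1.5 kcal/mol: the gap has shrunk by 2.4 kcal/mol. Step by step, the first reaction's barrier less the second's changes by -2.7 with zero-point energy, by -0.5 on the way to enthalpy, by +0.9 on the way to free energy and by -0.1 kcal/mol in the last step: together -2.4 kcal/mol, from +3.9 kcal/mol in electronic energy to +1.5 kcal/mol in free energy (low modes after Grimme, 1 M); a plus raises the first reaction's barrier against the second's. Of the four steps zero-point energy moves the gap most; among pairs of this kind (a hydrogen at the changing bonds in one reaction alone; both from one molecule to more than one) drawn as this one is, computed alike, in which one step leads at all, it is that step in 81 of every 100; the parts of zero-point energy and of the step to free energy have opposite signs. With zero-point energy the first reaction's barrier changes by -7.1 and the second reaction's by -4.4 kcal/mol: the lower step, by 2.7 kcal/mol, is the first reaction's.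

C10-H10 sits on the carbon between the imine carbon and the methyl group in the imine as drawn. Above 2,500 cm-1 the first reaction has seven modes in the reactant and five at the saddle point, the second six and six; in both the first count equals the number of bonds to hydrogen atoms; in the first reaction two bonds to hydrogen break, C10-H10 and C4-H4, and two such modes are missing at the saddle point; in the second reaction none breaks and none is missing.

I split both drawings into the bonds to hydrogen and everything else: the modes above 2,500 cm-1 move the first reaction's barrier by -8.3 and the second's by +0.3 kcal/mol: the first reaction's part is the lower by 8.6 kcal/mol; all other modes together move the first's by +1.2 and the second's by -4.7 kcal/mol.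

Back to my imine and my cyclic carbamate: in this pair, as in 82 of 100 of its kind, the lower zero-point step is that of the reaction with a hydrogen among the atoms whose bonds form or break; here every pair of the kind is counted, whichever step leads, and only the two zero-point steps are compared. The modes above 2,500 cm-1 are the stretches of the bonds to hydrogen; in the first reaction the two bonds to hydrogen that break have no such stretch at the saddle point, and these stretches' zero-point energy comes off the barrier; all other modes together take back 5.9 kcal/mol of the 8.6 kcal/mol that the modes above 2,500 cm-1 put between the two zero-point steps.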